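All four paths start from the same two molecules, the diene `CCS/[CH:5]=[CH:4]/[CH:9]=[CH2:3]` and the dienophile `CO/[CH:8]=[CH:6]/C#N`. The ethylthio group stands on C5, at one end of the chain C5-C4-C9-C3, and C3 is a methylene end. The dienophile carries the methoxy group on C8 and the cyano group on C6. On every path two new carbon-carbon bonds join the ends of the chain to C8 and C6, and a ring of six carbon atoms closes. C9-C4 rises to a double bond, and C3-C9, C4-C5 and C8-C6 each drop to a single bond.

The fork lies in which ends meet. In the ortho pairing, drawn for the endo ortho path as `CCS/[CH:5]=[CH:4]/[CH:9]=[CH2:3].CO/[CH:8]=[CH:6]/C#N>>CCS[C@H:5]1[CH:4]=[CH:9][CH2:3][C@H:8](OC)[C@H:6]1C#N`, C3-C8 and C5-C6 form. In the meta pairing, C3-C6 and C5-C8 form, as the product `CCS[C@@H]1C=CC[C@@H](C#N)[C@@H]1OC` of the exo meta path shows. Each pairing has an endo and an exo path, named with the cyano group as the reference group. How far has each new bond come at each transition state? How high is each barrier above the common zero, and which path has the lowest one?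

By bond order is meant the Wiberg bond order in the IAO basis, at B3LYP-D3(BJ)/def2-SVP. Start with the ortho pairing on its endo side, where C3-C8 at the transition state of the endo ortho path, 1.99 Å, is shorter than C5-C6, 2.42 Å. At this saddle point, C3-C8 stands at 52% of its change in bond order at the transition state of the endo ortho path, and C5-C6 stands at 29% of its change in bond order. Turning to the meta pairing, the calculation finds that C3-C6 at the transition state of the exo meta path, 2.16 Å, is shorter than C5-C8, 2.26 Å. There, C3-C6 stands at 43% of its change in bond order at the transition state of the exo meta path, and C5-C8 stands at 35% of its change in bond order. Back in the ortho pairing, C5-C6 at the transition state of the exo ortho path, 2.61 Å, is longer than C3-C8, 1.92 Å. The same structure has these bond orders: C3-C8 stands at 56% of its change in bond order at the transition state of the exo ortho path, and C5-C6 stands at 23% of its change in bond order. For the remaining saddle point, C3-C6 at the transition state of the endo meta path, 2.10 Å, is shorter than C5-C8, 2.32 Å. In this structure, C3-C6 stands at 45% of its change in bond order at the transition state of the endo meta path, and C5-C8 stands at 35% of its change in bond order.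

How high do these four saddle points stand? Energies are given in electronic energy at ωB97M-V/def2-TZVP//B3LYP-D3(BJ)/def2-SVP in the gas phase and a barrier is counted from the separated molecules, unless something else is named. The calculation sets out the four paths in rising order of the barrier in electronic energy above the separated molecules at ωB97M-V/def2-TZVP//B3LYP-D3(BJ)/def2-SVP in the gas phase: the exo meta path, 22.0 kcal/mol; the exo ortho path, 23.1 kcal/mol; the endo ortho path, 24.5 kcal/mol, and the endo meta path, 25.2 kcal/mol, about the same. At ωB97M-V/def2-TZVP, the exo meta path is favoured over the exo ortho path, of the paths computed. In the same comparison, the barrier in electronic energy above the separated molecules at ωB97M-V/def2-TZVP//B3LYP-D3(BJ)/def2-SVP in the gas phase of the exo ortho path lies 1.1 kcal/mol above that of the exo meta path. Only a minority of the levels tried name the same winner.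

What sets the transition states apart? Which new bond has come further in the ortho pairing? On the endo side, at the transition state of the endo ortho path, C3-C8 is further along than C5-C6, and on the exo side, C3-C8 is further along than C5-C6 at the transition state of the exo ortho path. Where on the path does each transition state stand? The transition state of the endo ortho path is central, and the transition state of the exo meta path is early. Likewise, the transition state of the exo ortho path is early, and the transition state of the endo meta path is early.

The two sides of each reaction can be compared as well. The calculation has a reaction energy on the endo ortho path of -38.8 kcal/mol in electronic energy between the separate, relaxed molecules of the two sides at ωB97M-V/def2-TZVP//B3LYP-D3(BJ)/def2-SVP in the gas phase. Next stands a reaction energy on the exo meta path of -39.0 kcal/mol in electronic energy between the separate, relaxed molecules of the two sides at ωB97M-V/def2-TZVP//B3LYP-D3(BJ)/def2-SVP in the gas phase. Then comes a reaction energy on the exo ortho path of -38.1 kcal/mol in electronic energy between the separate, relaxed molecules of the two sides at ωB97M-V/def2-TZVP//B3LYP-D3(BJ)/def2-SVP in the gas phase. Beside these stands a reaction energy on the endo meta path of -39.3 kcal/mol in electronic energy between the separate, relaxed molecules of the two sides at ωB97M-V/def2-TZVP//B3LYP-D3(BJ)/def2-SVP in the gas phase. Counted at the geometries' own level, the two exo paths show a 16.3 kcal/mol barrier in electronic energy above the separated molecules at B3LYP-D3(BJ)/def2-SVP in the gas phase on the exo meta path and a 15.6 kcal/mol barrier in electronic energy above the separated molecules at B3LYP-D3(BJ)/def2-SVP in the gas phase on the exo ortho path.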